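`CC[C:6]#[N+:3][CH2-:9].C=CC[CH:4]=[CH2:7]`

In the first molecule, C6 carries an ethyl group and is triply bonded to the positively charged N3. N3 in turn carries C9, a methylene end with a formal negative charge. In the second molecule, C7 is a terminal methylene double-bonded to C4, and C4 carries an allyl group whose own double bond is drawn unchanged on both sides. The step as drawn is `CC[C:6]#[N+:3][CH2-:9].C=CC[CH:4]=[CH2:7]>>C=CC[C@@H:4]1[CH2:9][N:3]=[C:6](CC)[CH2:7]1`. As drawn, from left to right, this step is a 1,3-dipolar cycloaddition of a nitrile ylide to an alkene. C6-C7 forms and C9-C4 forms in this step. The product is drawn with a five-membered ring that holds a carbon-nitrogen double bond.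

From these structures one would expect the filled orbital of the dipole to meet the empty orbital of the alkene. The forecaster reasoned that the alkene would be a poor acceptor, but that the high-lying dipole would keep the orbital gap small. The ethyl and allyl groups should add slight resistance, and bending the linear dipole should be a small cost. The forecaster concluded that the barrier would be easy to cross. It reasoned that two pi bonds would be traded for two new carbon-carbon sigma bonds. It thought that the ylide would shed its zwitterionic character and gain a normal imine. The step should therefore run strongly downhill.

For what follows, unless something else is named, an energy here is an electronic energy at ωB97M-V/def2-TZVP on geometries from B3LYP-D3(BJ)/def2-SVP in the gas phase and a barrier is counted from the separated molecules. The calculation finds a 6.6 kcal/mol barrier at ωB97M-V/def2-TZVP//B3LYP-D3(BJ)/def2-SVP in the gas phase, in electronic energy, above the separated molecules. For the height of this climb, the blind forecast of 9.0 kcal/mol for the barrier in electronic energy above the separated molecules at ωB97M-V/def2-TZVP//B3LYP-D3(BJ)/def2-SVP in the gas phase lies 2.4 kcal/mol over the calculated value.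

The zero-point term yields a 7.7 kcal/mol barrier at ωB97M-V/def2-TZVP//B3LYP-D3(BJ)/def2-SVP in the gas phase, in electronic energy with zero-point energy, above the separated molecules. Enthalpy comes next, with a 7.2 kcal/mol barrier at ωB97M-V/def2-TZVP//B3LYP-D3(BJ)/def2-SVP in the gas phase, in enthalpy, above the separated molecules. Free energy then brings a 19.1 kcal/mol barrier at ωB97M-V/def2-TZVP//B3LYP-D3(BJ)/def2-SVP in the gas phase, in free energy (harmonic, 1 atm), above the separated molecules. The treatment of the low modes leads to a 20.0 kcal/mol barrier at ωB97M-V/def2-TZVP//B3LYP-D3(BJ)/def2-SVP in the gas phase, in free energy (low modes after Grimme, 1 atm), above the separated molecules.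

A standard state names the reference pressure or concentration at which a molecule's free energy is counted, and for dissolved species that reference is a concentration. With that reference, the calculation reports a 17.2 kcal/mol barrier at ωB97M-V/def2-TZVP//B3LYP-D3(BJ)/def2-SVP in the gas phase, in free energy (harmonic, 1 M), above the separated molecules. The low-mode treatment on the same reference yields an 18.1 kcal/mol barrier at ωB97M-V/def2-TZVP//B3LYP-D3(BJ)/def2-SVP in the gas phase, in free energy (low modes after Grimme, 1 M), above the separated molecules.

The path closes with a -67.6 kcal/mol reaction energy at B3LYP-D3(BJ)/def2-SVP in the gas phase, in electronic energy, between the minima at the two ends of the path. The same path shows a -74.9 kcal/mol reaction energy at ωB97M-V/def2-TZVP//B3LYP-D3(BJ)/def2-SVP in the gas phase, in electronic energy, between the minima at the two ends of the path. The separated molecules show a -79.3 kcal/mol reaction energy at ωB97M-V/def2-TZVP//B3LYP-D3(BJ)/def2-SVP in the gas phase, in electronic energy, between the separate, relaxed molecules of the two sides. The blind forecast of -65.0 kcal/mol for the reaction energy in electronic energy between the separate, relaxed molecules of the two sides at ωB97M-V/def2-TZVP//B3LYP-D3(BJ)/def2-SVP in the gas phase lies 14.3 kcal/mol over the calculated value.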